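In `O=[c:9]1[o:8][c:4](-c2ccc(-c3ccc(F)cc3)s2)[n:5][s:2]1>>O=[C:9]=[O:8].Fc1ccc(-c2ccc([C:4]#[N+:5][S-:2])s2)cc1` the bonds to break are C4-O8 and S2-C9, and the bonds to gain order are C4-N5 and C9-O8. As drawn, from left to right, this step is a loss of carbon dioxide from a 1,3,4-oxathiazol-2-one to a nitrile sulfide. The reactant holds a five-membered ring whose atoms run C9, O8, C4, N5, S2 and back to C9. C9 is a ring carbonyl carbon: it carries an exocyclic oxygen by a double bond and has single bonds to O8 and S2. C4 is double-bonded to N5 and single-bonded to O8, and its one substituent is a thiophene ring, attached through a carbon next to the thiophene sulfur. The other carbon next to that sulfur carries a phenyl ring, and this phenyl ring has a fluorine para to the thiophene. N5 has C4 and S2 as its neighbours, and S2 has N5 and C9. Breaking C4-O8 and S2-C9 opens the ring at two places and splits it into two fragments. One fragment holds C9, O8 and the exocyclic oxygen. C9-O8 rises to a double bond, and C9 now bears two double bonds to oxygen in carbon dioxide, `O=[C:9]=[O:8]`. The other fragment is the open chain of C4, N5 and S2, `Fc1ccc(-c2ccc([C:4]#[N+:5][S-:2])s2)cc1`. In it C4-N5 is drawn as a triple bond, N5 bears a formal positive charge, and S2, now bonded to N5 alone, bears a formal negative charge. Geometries from B3LYP-D3(BJ)/def2-SVP; on them electronic energies in the gas phase, barriers from the reactant at its lowest located minimum. At B3LYP/def2-SVP this step's barrier is 34.0 kcal/mol, at B3LYP-D3(BJ)/def2-SVP 33.8 kcal/mol: a move by -0.2 kcal/mol. The class's own record, 170 steps computed alike: a median move of -0.2 kcal/mol, eight of ten from -0.4 kcal/mol to -0.1 kcal/mol: this step lies inside that span. The class's median move, -0.2 kcal/mol, is small: what counts on a next step of this class computed alike is the allowance: the barrier at B3LYP/def2-SVP with the median added came within 0.2 kcal/mol of the barrier at B3LYP-D3(BJ)/def2-SVP in eight of ten or more of these steps. For this step the sum is 33.8 kcal/mol and the barrier at B3LYP-D3(BJ)/def2-SVP 33.8 kcal/mol: 0.0 kcal/mol apart, within the allowance; with nothing added the two barriers lie 0.2 kcal/mol apart; this step is one of the 170 steps counted. On the same geometries the more reliable ωB97M-V/def2-TZVP gives this step a barrier of 42.1 kcal/mol.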